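`CC(C)[C:3]1=[CH:4][C@@H:1]2[CH2:11][CH2:6][C@H:8]1[C:7](C#N)=[C:2]2C#N`

The bonds to be made and broken, C1-C11 and C8-C6 among them, can be read off the reaction as drawn: `CC(C)[C:3]1=[CH:4][C@@H:1]2[CH2:11][CH2:6][C@H:8]1[C:7](C#N)=[C:2]2C#N>>CC(C)[c:3]1[cH:4][cH:1][c:2](C#N)[c:7](C#N)[cH:8]1.[CH2:11]=[CH2:6]`.

As drawn, from left to right, this step is a retro-Diels-Alder loss of an alkene from a bicyclooctadiene to an arene.

What is the reactant? Its skeleton has two bridgehead carbons, C1 and C8, each bearing one hydrogen. Three two-carbon bridges link them. One runs through C4 and C3, joined by a double bond. One runs through C2 and C7, also joined by a double bond. The third runs through C11 and C6, joined by a single bond.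

What sits at the reacting atoms? C3 bears an isopropyl group and C4 bears one hydrogen. C2 and C7 each bear a cyano group. C11 and C6 are methylene carbons with two hydrogens each.

Which bonds break, and which form? C1-C11 breaks and C8-C6 breaks: these are the two links that tie the saturated bridge to the bridgeheads. No bond forms between atoms that are apart in the reactant. Every other change is one of bond order.

What comes away? C6-C11 rises to a double bond, and the two methylene carbons depart as ethene.

What remains? The six-membered ring through C1, C4, C3, C8, C7 and C2 becomes an arene ring. C1-C4, C1-C2, C3-C8 and C8-C7, drawn single in the reactant, gain double-bond character. C4-C3 and C7-C2, drawn double in the reactant, become bonds of the arene ring. C1, C4 and C8 each carry one hydrogen in the arene, the cyano groups stand on neighbouring C2 and C7, and the isopropyl group on C3 stands para to C2.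

On geometries from B3LYP-D3(BJ)/def2-SVP throughout: electronic energies in the gas phase, with barriers from the reactant at its lowest located minimum. The barrier of this step: 32.9 kcal/mol at B3LYP/def2-SVP; 31.4 kcal/mol at B3LYP-D3(BJ)/def2-SVP; the move, -1.5 kcal/mol. Among the 78 steps of its class computed alike the median move is -1.0 kcal/mol; between -1.5 kcal/mol and -0.8 kcal/mol lie eight of ten: this step lies at the lower edge of that span. The barrier at B3LYP/def2-SVP with the class's median added came within 0.5 kcal/mol of the barrier at B3LYP-D3(BJ)/def2-SVP in eight of ten or more of these steps: allow for as much on a next step of the class. For this step too the sum came within the allowance: 31.9 kcal/mol, 0.5 kcal/mol from its barrier at B3LYP-D3(BJ)/def2-SVP.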